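Which orientation of `CCC(C)=[N+]=[N-]` across `C#COCC` has the lower barrier, and what do the two transition states look like?

Begin with the structures. In the labelled diazo compound, `CC[C:9](C)=[N+:8]=[N-:1]`, C9 carries a methyl group and an ethyl group and is bonded to the central nitrogen N8, and N1 is the terminal nitrogen. In the labelled alkyne, `CCO[C:6]#[CH:5]`, C6 carries the ethoxy group through its oxygen, and C5 carries a hydrogen. Each molecule offers two ends: C9 and N1 on one side, C5 and C6 on the other.

Two pairings are possible. On the substituted carbon at carbon path, C9-C6 forms and N1-C5 forms, and the product is `CCO[C:6]1=[CH:5][N:1]=[N:8][C@:9]1(C)CC`, in which C9 is bonded to the carbon bearing the ethoxy group. On the substituted carbon at nitrogen path, C9-C5 forms and N1-C6 forms, and the product is `CCO[C:6]1=[CH:5][C@@:9](C)(CC)[N:8]=[N:1]1`, in which N1 is bonded to the carbon bearing the ethoxy group. Both products hold a five-membered ring of C9, N8, N1 and the two alkyne carbons. In both, C9-N8 drops to a single bond and C5-C6 drops from a triple to a double bond.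

The forecaster reasoned that the two alkyl groups on C9 would raise the filled frontier orbital of the diazo compound. It reasoned that C9 would be the nucleophilic end of that molecule. A first reading of the oxygen lone pair would pair C9 with C6 and N1 with C5. The forecaster argued, mistakenly, that the vacant orbital of the alkyne would nevertheless be largest at the unsubstituted end, C5; in fact the ethoxy donor makes the filled frontier orbital largest there and leaves C6 as the electrophilic end. The forecaster expected that C9 would bond to C5 and that N1 would bond to C6. Approach to the bare C5 should also keep the methyl and ethyl groups away from the ethoxy group in the forming ring. The forecaster expected that the substituted carbon at nitrogen path would have the lower barrier, and that it would lie below the other path by a definite gap.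

Unless something else is named, an energy here is an electronic energy at ωB97M-V/def2-TZVP on geometries from B3LYP-D3(BJ)/def2-SVP in the gas phase, and a barrier is counted from the separated molecules. On the direction of the gap, the blind forecast that the substituted carbon at nitrogen path would have the lower barrier does not hold: the barrier in electronic energy above the separated molecules at ωB97M-V/def2-TZVP//B3LYP-D3(BJ)/def2-SVP in the gas phase on the substituted carbon at carbon path, 10.2 kcal/mol, is lower than that on the substituted carbon at nitrogen path, 11.9 kcal/mol. The blind forecast of 3.0 kcal/mol for the gap by which the substituted carbon at nitrogen path would lie below the other, both barriers taken in electronic energy above the separated molecules at ωB97M-V/def2-TZVP//B3LYP-D3(BJ)/def2-SVP in the gas phase, came out 4.7 kcal/mol too large.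

Now the two transition states. In each, the reacting atoms form a ring of five atoms: C9, N8, N1, C5 and C6. The two forming bonds are the distances to look at. One optimised saddle point has 2.23 Å for C9-C6 and 2.44 Å for N1-C5 at the transition state of the substituted carbon at carbon path, and the other has 2.25 Å for C9-C5 and 2.49 Å for N1-C6 at the transition state of the substituted carbon at nitrogen path.

How far have the forming bonds come at these two points? The bond orders are of Wiberg's kind, in the IAO basis, at B3LYP-D3(BJ)/def2-SVP. With that measure in place, the two paths are about the same in the mean share of their change in bond order that the two forming bonds have made and the synchronicity, all at the transition state. And where do the saddle points stand along their paths? The transition state is early in both paths.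

Now the gap between the paths. In the calculation, the barrier in electronic energy above the separated molecules at ωB97M-V/def2-TZVP//B3LYP-D3(BJ)/def2-SVP in the gas phase of the substituted carbon at nitrogen path lies 1.7 kcal/mol above that of the substituted carbon at carbon path. The substituted carbon at carbon path is favoured over the substituted carbon at nitrogen path, of the paths computed.

The two products can be set side by side as well: the reaction energy in electronic energy between the separate, relaxed molecules of the two sides at ωB97M-V/def2-TZVP//B3LYP-D3(BJ)/def2-SVP in the gas phase on the substituted carbon at nitrogen path, -69.2 kcal/mol, is higher than that on the substituted carbon at carbon path, -71.0 kcal/mol. As a final comparison, the barrier in electronic energy above the separated molecules at B3LYP-D3(BJ)/def2-SVP in the gas phase on the substituted carbon at nitrogen path, 8.4 kcal/mol, is higher than that on the substituted carbon at carbon path, 7.2 kcal/mol.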